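At the reactant end of the path, before any bond has started to change, the two partners are `CC(=O)[N-:1]/[N+:6](C)=[N:9]/C` and `CC(=O)O[CH:4]=[CH2:2]`. The reaction as drawn is `CC(=O)[N-:1]/[N+:6](C)=[N:9]/C.CC(=O)O[CH:4]=[CH2:2]>>CC(=O)O[C@H:4]1[N:9](C)[N:6](C)[N:1](C(C)=O)[CH2:2]1`.

As drawn, from left to right, this step is a 1,3-dipolar cycloaddition of an azimine to an alkene.

In the first partner three nitrogens form a chain with N6 in the middle. N1 carries the acetyl group and the formal negative charge. N6 carries a methyl group and the formal positive charge, and a double bond joins it to N9, which carries a methyl group of its own. In the second partner C4 carries the acetoxy group, and C2 is the methylene end of the double bond.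

Reading across the arrow, two bonds form: N9-C4 and N1-C2. N9-N6 drops to a single bond, and C4-C2 drops to a single bond. The acetyl group on N1, the methyl groups on N6 and N9 and the acetoxy group on C4 stay where they are. The drawn product holds a five-membered ring of three nitrogens and two carbons, and it carries no formal charge.

Two conventions apply from here on. First, energies are given in electronic energy at B3LYP-D3(BJ)/def2-SVP in the gas phase, unless something else is named, and a barrier is counted from the complex of the two partners. The path computed for this step runs through the endo saddle point. Second, by bond order is meant the Wiberg bond order in the IAO basis, by charge the IAO charge.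

Which distances separate N9 from C4 and N1 from C2 on the climb? In the calculation, at 25% of the stretch of the path in which the bonds change the electronic energy at B3LYP-D3(BJ)/def2-SVP in the gas phase is 12.0 kcal/mol above the complex of the two partners, with N9-C4 at 2.51 Å (bond order 0.11), N1-C2 at 2.37 Å (0.13).

Where does the transition state lie? The transition state comes at 54% of the stretch of the path in which the bonds change. Judged by how far the bond changes have come, the transition state is early.

What do N9-C4 and N1-C2 look like at that saddle point? At 54% of the stretch of the path in which the bonds change the electronic energy at B3LYP-D3(BJ)/def2-SVP in the gas phase is 18.2 kcal/mol above the complex of the two partners, with N9-C4 at 2.15 Å (bond order 0.37), N1-C2 at 2.02 Å (0.43).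

How high does the transition state stand? The calculation gives an 18.2 kcal/mol barrier in electronic energy above the complex of the two partners at B3LYP-D3(BJ)/def2-SVP in the gas phase, and beside it a 24.6 kcal/mol barrier in electronic energy above the complex of the two partners at ωB97M-V/def2-TZVP//B3LYP-D3(BJ)/def2-SVP in the gas phase. The path runs in one stage.

What lengths and bond orders do N9-C4 and N1-C2 have on the far side of the transition state? At 76% of the stretch of the path in which the bonds change the electronic energy at B3LYP-D3(BJ)/def2-SVP in the gas phase is 6.9 kcal/mol above the complex of the two partners, with N9-C4 at 1.88 Å (bond order 0.70), N1-C2 at 1.72 Å (0.79).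

The point at 76% of that stretch is not the path's end: its energy stands 33.9 kcal/mol above the minimum at the product end of the path. The step has a reaction energy of -27.0 kcal/mol in electronic energy between the minima at the two ends of the path at B3LYP-D3(BJ)/def2-SVP in the gas phase.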